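What comes to mind on first seeing this step? `c12c(cccc2O[C@@](CC1=O)(O)CCC)Cc1cc([cH:2][c:5]([O:7][C:8]([CH:9]=[CH2:3])(C)C)o1)=O>>[CH:9](=[C:8](C)C)[CH2:3][C@@H:2]1C(C=C(Cc2c3C(=O)C[C@](O)(CCC)Oc3ccc2)O[C:5]1=[O:7])=O`

The forecaster thought at once of the tertiary carbon C8. It reasoned that C8 should carry positive charge with ease. It also reasoned that the bond from C8 to O7 should be weak.

What changes between the two drawings? What happens here is a Claisen rearrangement of an allyl aryl ether. C8-O7 breaks and C3-C2 forms. O7-C5 becomes double and C5-C2 drops to a single bond. At the other end of the chain, C9-C8 rises to a double bond and C3-C9 drops to a single bond.

How high should the barrier be? The forecaster argued that the pyrone oxide should be a good, stabilised leaving fragment. It expected C2 to be a nucleophilic carbon. It reasoned that the new lactone carbonyl would supply a strong driving force. The two methyl groups on C8 could work against all this, it thought. The forecaster concluded that the helpful features should outweigh the methyl groups.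

What should the saddle point look like? The forecaster pictured a dissociative transition state close to an ion pair of a dimethylallyl cation and a pyrone oxide. It expected a strongly stretched C8-O7 bond. It also expected little bond making between C3 and C2, with those two atoms wide apart.

How high is the barrier in the calculation? The scale is gas-phase electronic energy, from the minimum on the reactant side. Behind energies and geometries stands OrbMol v2, which is a neural network potential. The reaction as a whole has a -20.1 kcal/mol reaction energy, between the path's two minima. The climb comes out as a barrier of 19.0 kcal/mol. The blind forecast of 25.0 kcal/mol for the barrier proved 6.0 kcal/mol too high. The path began from one starting conformer.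

How do the bonds stand at the transition state? GFN2-xTB supplied the Wiberg bond orders. The computation shows a C3-C2 bond order of 0.22 at the transition state and a C8-O7 bond order of 0.29. Around C5 come a C5-C2 bond order of 1.35 and an O7-C5 bond order of 1.44. In the chain from C8 to C3 come a C9-C8 bond order of 1.31 and a C3-C9 bond order of 1.62.

And the lengths of the two bonds that are made and broken? The bond that breaks shows C8-O7 measuring 1.48 Å at the path's reactant end and a C8-O7 distance of 2.06 Å at the saddle point. The forecast of 2.40 Å for C8-O7 lay 0.34 Å too long. The bond that forms shows C3-C2 of length 1.56 Å at the product end and a C3-C2 distance of 2.40 Å at the transition state. The guess of 2.50 Å for C3-C2 turned out 0.10 Å too long. The potential approximates ωB97M-V in def2-TZVPD. The energy of the saddle point was lowered by three tenths of a kcal/mol, to agree with DFT on similar steps.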